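`CC(=O)[C@@H:7]([O:1][C:5](C)=[O:3])[CH2:6]C(C)C>>C[C:5]([OH:3])=[O:1].CC(=O)/[CH:7]=[CH:6]/C(C)C`

`CC(=O)[C@@H:7]([O:1][C:5](C)=[O:3])[CH2:6]c1ccccc1>>C[C:5]([OH:3])=[O:1].CC(=O)/[CH:7]=[CH:6]/c1ccccc1`

As drawn, from left to right, either reaction is an ester pyrolysis (syn elimination of an acid from a carboxylic or carbonic ester).

Both reactions start from the same core: an acetate ester of a secondary alcohol, with an acetyl group on the carbon that holds the ester oxygen. Each starting material is therefore a methyl ketone and an acetate in one small molecule. C7 is that central carbon, bonded to the ester oxygen O1. O1 is bonded to C5, the acetate carbonyl carbon, and O3 is the carbonyl oxygen on C5. Beside C7 stands C6, a carbon with two hydrogens, and one of them is named H6.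

The same change happens in both reactions. H6-O3 forms, H6-C6 breaks and C7-O1 breaks, and the reacting atoms form a ring of six atoms at the transition state. Around that ring, C6-C7 rises to a double bond, O1-C5 rises to a double bond, and C5-O3 drops to a single bond.

The one group that is changed sits directly on C6, a reacting atom: the isopropyl member carries an isopropyl group there, and the phenyl member a phenyl group.

Each reaction gives two molecules. One is acetic acid, which holds C5, O1, O3 and H6. The other is an enone, drawn trans across its C6-C7 double bond, with the acetyl group on C7 and the changed group on C6.

Every barrier below is an electronic energy in the gas phase; at 1.0 kcal/mol or less a gap counts as too close to call; the geometries come from B3LYP-D3(BJ)/def2-SVP for both levels; both members' barriers are counted from the reactant at its lowest located minimum.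

The barriers at M06-2X/def2-TZVP are 54.8 kcal/mol for the isopropyl member and 53.0 kcal/mol for the phenyl member; the gap is 1.8 kcal/mol, and the lower barrier is the phenyl member's.

The isopropyl member's barrier stands at 52.2 kcal/mol and the phenyl member's at 51.0 kcal/mol at ωB97M-V/def2-TZVP; the gap is 1.2 kcal/mol, and the lower barrier is the phenyl member's.

Set against M06-2X/def2-TZVP, ωB97M-V/def2-TZVP moves the isopropyl member's barrier by -2.6 kcal/mol and the phenyl member's by -2.0 kcal/mol: the gap (the phenyl member's barrier less the isopropyl member's) goes from -1.8 kcal/mol to -1.2 kcal/mol and so moves by 0.6 kcal/mol.

Across 192 counted pairs of 211 reactions in this class, the sizes of the moves have these medians: 2.5 kcal/mol for a barrier, 0.3 kcal/mol for a gap; for eight of ten gaps the move is 0.9 kcal/mol or less; the order that is called at M06-2X/def2-TZVP, in 129 pairs, stands at ωB97M-V/def2-TZVP in 126, is turned round in none and is too close to call in 3; the count takes in this pair too.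

Should a further pair of this class come up, the gap at M06-2X/def2-TZVP carries over to ωB97M-V/def2-TZVP as it is, within 0.9 kcal/mol in eight cases of ten; against a gap's 0.3 kcal/mol, a barrier's own median move is 2.5 kcal/mol: twice as much or more; what is counted is what the change of level does to a pair's gap, not the error of either level.

This pair's gap moves by 0.6 kcal/mol, within the allowance of 0.9 kcal/mol; the phenyl member has the lower barrier at M06-2X/def2-TZVP and at ωB97M-V/def2-TZVP alike: the order holds.

How often such an estimate holds was counted on some computed cases of the class; for further cases it may hold less often.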